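Which bonds between the labelled atoms have to be made and broken in `C/[N:3]=[C:8](\c1cccc(Cl)c1)[O:6][c:9]1ccccc1>>C[N:3]([C:8](c1cccc(Cl)c1)=[O:6])[c:9]1ccccc1`?

As drawn, from left to right, this step is a Chapman rearrangement. C9-N3 forms and C9-O6 breaks.

What is the reactant? It is an imidate. C8 carries a double bond to N3, a single bond to O6 and a phenyl ring with chlorine at a meta position relative to the ring carbon bonded to C8. N3 bears a methyl group. O6 links C8 to C9, and C9 belongs to a phenyl ring with no substituent, so both ring positions next to C9 carry hydrogen.

What is the product? It is an amide and an isomer of the reactant, with no atom entering or leaving. N3 is bonded to three carbons: the methyl carbon, C8 and C9. C8 bears O6 as a carbonyl oxygen, beside the chlorinated ring.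

What does the drawing show at C8? O6-C8 rises to a double bond, and C8-N3 drops to a single bond.

How are the reacting atoms connected at each end of the step? In the reactant they form an open chain that runs C9, O6, C8, N3, and the two ends of that chain are the atoms joined by the new bond. In the product the chain runs O6, C8, N3, C9. Both structures are neutral, with no formal charge on any atom.

The level is B3LYP-D3(BJ)/def2-SVP throughout, and the kind of energy is electronic; the geometries are those optimised in the gas phase, and a solvent model enters by single-point energies on them; the zero of every barrier is the reactant at its lowest located minimum. From the gas phase to a conductor-like polarizable continuum model of toluene this step's barrier goes from 39.8 kcal/mol to 39.1 kcal/mol; the shift with the change of medium is -0.7 kcal/mol. Looking at all 151 counted steps of this class, the median shift of the barrier is -1.1 kcal/mol; eight of ten lie between -1.9 kcal/mol and -0.6 kcal/mol; this step belongs to those counted and lies within that span. If a further step of this class is in question, its barrier in the gas phase less 1.1 kcal/mol stands for the one in the conductor-like model of toluene, plus or minus 0.8 kcal/mol, the farthest that the span runs from its median; such a margin leaves the continuum model's own error aside; with 0.8 kcal/mol of margin on 1.1 kcal/mol, eight cases of ten share the sign of the shift, while its size runs from -1.9 kcal/mol to -0.6 kcal/mol. Carried out on this step, the rule gives 39.8 kcal/mol less 1.1 kcal/mol, that is 38.7 kcal/mol, beside 39.1 kcal/mol computed in the conductor-like model of toluene, a distance of 0.4 kcal/mol, inside the margin; without the 1.1 kcal/mol of the rule the gap is 0.7 kcal/mol.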